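Question: which bonds change in this step, between which atoms, and how high is its barrier?

In the diene `C1CC1/[CH:3]=[CH:4]/[CH:5]=[CH2:9]`, the end carbon C3 bears a cyclopropyl ring and one hydrogen, and the other end carbon, C9, is a methylene end with two hydrogens. C3-C4 and C5-C9 are drawn as double bonds, joined by the single bond C4-C5. In `O=C1OC(=O)[CH:6]=[CH:7]1`, C6 and C7 share a double bond, and each bears one hydrogen and one carbonyl carbon. The two carbonyl carbons are linked through an oxygen atom, and this closes a five-membered anhydride ring.

As drawn, from left to right, this step is a Diels-Alder reaction.

The new bond C9-C7 forms, and the new bond C3-C6 forms in the same step. C4-C3 drops to a single bond, as do C9-C5 and C7-C6, while C5-C4 rises to a double bond. What is new in `O=C1OC(=O)[C@@H:6]2[C@H:3](C3CC3)[CH:4]=[CH:5][CH2:9][C@H:7]12` is a six-membered carbon ring fused to the anhydride ring at C6 and C7. C3 now bears the cyclopropyl ring and one hydrogen, C9 bears two hydrogens, and C6 and C7 each bear one hydrogen and one carbonyl carbon.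

In this class two molecules meet at the saddle point; its barriers here are measured from the separated molecules, at B3LYP-D3(BJ)/def2-SVP, on that level's own geometries and harmonic frequencies, each gas ideal at 1 atm, 298.15 K. Zero-point energy, thermal enthalpy and entropy all change on the way up; the first two changes, and minus the temperature times the third, make the electronic barrier a free energy of activation. This step's barrier goes from 3.4 kcal/mol in electronic energy to 18.5 kcal/mol in free energy: by +15.1 kcal/mol. The entropy term alone comes to +14.1 kcal/mol: at the saddle point two molecules move as one unit, and free motion has turned into vibration. Over 3,917 counted steps of the class: a median correction of +15.0 kcal/mol, +14.2 kcal/mol to +15.8 kcal/mol for four in five; this step's correction lies inside that range. A margin of 0.8 kcal/mol around the electronic barrier plus 15.0 kcal/mol took in at least four in five of these steps: keep it for a further step. 3.4 kcal/mol plus 15.0 kcal/mol makes 18.4 kcal/mol; computed: 18.5 kcal/mol; the gap, 0.1 kcal/mol, lies inside the margin. This step's electronic barrier is better taken from ωB97M-V/def2-TZVP, which on the same geometries gives 10.4 kcal/mol.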